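A: The step as drawn is `CS[C:1](=[S:3])[O:7][c:6]1cccc(C#N)c1>>CS[C:1]([S:3][c:6]1cccc(C#N)c1)=[O:7]`. On the left, C1 carries a methylthio group, is doubly bonded to S3 and singly bonded to O7. O7 links C1 to the ring carbon C6, and the ring has a cyano group meta to C6.

B: Which bonds have to change?

A: C6-S3 forms and C6-O7 breaks. In the drawing, O7-C1 rises to a double bond and C1-S3 drops to a single bond. As drawn, from left to right, this step is a 1,3 shift of an aryl group from oxygen to sulfur in O-aryl thiono compounds.

B: So C6 has to pass from O7 to S3. How long are those two bonds at the saddle point?

A: The optimised structure has 2.29 Å for C6-S3 and 1.85 Å for C6-O7 at the transition state. For scale, the two ends of the path have C6-O7 measuring 1.39 Å at the reactant end of the path and C6-S3 measuring 1.78 Å at the product end of the path. For what comes next, the charges are IAO charges and the bond orders are of Wiberg's kind, in the IAO basis, at B3LYP-D3(BJ)/def2-SVP.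

B: How far has each bond come, then?

A: C6-S3 has made 52% of its change in bond order at the transition state, and C6-O7 has made 54% of its change in bond order.

B: Where does that put the transition state between reactant and product?

A: The saddle point is central, and along the path the bonds change in one stage.

B: How does the charge on the two atoms that trade places on C6 respond?

A: On the sulfur side we have S3 with a charge of -0.14 e at the reactant end of the path, then S3 with a charge of -0.02 e at the transition state. On the oxygen side we have O7 with a charge of -0.30 e at the reactant end of the path, then O7 with a charge of -0.37 e at the transition state.

B: And the motion across the saddle point?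

A: The transition state has a single imaginary frequency of 567i cm-1, and of the stretching of the two forming and breaking bonds in the imaginary mode, C6-O7 makes up 72%.

B: Now the energies. How high is the climb?

A: To fix terms, unless something else is named, an energy here is an electronic energy at ωB97M-V/def2-TZVP on geometries from B3LYP-D3(BJ)/def2-SVP in the gas phase and a barrier is counted from the minimum at the reactant end of the path. The climb comes out as a barrier of 40.5 kcal/mol in electronic energy above the minimum at the reactant end of the path at ωB97M-V/def2-TZVP//B3LYP-D3(BJ)/def2-SVP in the gas phase.

B: Where does the step end?

A: It ends with a reaction energy of -14.9 kcal/mol in electronic energy between the minima at the two ends of the path at ωB97M-V/def2-TZVP//B3LYP-D3(BJ)/def2-SVP in the gas phase.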